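`O=[N+]([O-])c1cccc(/[CH:2]=[CH:7]/[CH2:1][N:4]=[N+:5]=[N-:9])c1>>O=[N+]([O-])c1cccc([C@H:2]([N:9]=[N+:5]=[N-:4])[CH:7]=[CH2:1])c1`

`Br/[CH:2]=[CH:7]/[CH2:1][N:4]=[N+:5]=[N-:9]>>Br[C@@H:2]([N:9]=[N+:5]=[N-:4])[CH:7]=[CH2:1]`

The two reactions drawn here belong to one class: read from left to right, each is a [3,3]-sigmatropic shift of an allylic azide (Winstein rearrangement).

One change between the two drawings: the 3-nitrophenyl member has a 3-nitrophenyl ring on C2, and the bromo member has a bromine atom there. The rest of the skeleton is shared. Note to self on the atoms: C1, C7 and C2 form the three-carbon allyl chain. C1 is a methylene carbon carrying the azide through N4, and C7 and C2 are the two alkene carbons. The azide runs N4, N5, N9, with N9 as its free end. C2 also carries one hydrogen in both reactants. In the 3-nitrophenyl member, the nitro group sits on the six-membered ring, meta to the ring carbon bonded to C2.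

Same bond changes in both members: N9-C2 forms and N4-C1 breaks. C1-C7 rises to a double bond, and C7-C2 drops to a single bond. N5 stays bonded to both N4 and N9, and the azide ends up attached through N9, with N4 as its free end.

Position of the varied group: directly on C2, the atom where the new carbon-nitrogen bond forms.

Products: in each one, C2 carries hydrogen, the azide through N9, the varied group and a terminal vinyl unit made of C7 and C1. C2 is a stereocentre in both. In the bromo member, bromine and azide end up on one carbon.

Both members' barriers are counted from the reactant at its lowest located minimum; no lower barrier is named where the two lie within 1.0 kcal/mol; one set of geometries, from the gas phase, serves both media; all barriers here are electronic energies from one level, B3LYP-D3(BJ)/def2-SVP.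

In the gas phase the calculation gives 25.8 kcal/mol for the 3-nitrophenyl member and 27.6 kcal/mol for the bromo member: the two lie 1.8 kcal/mol apart, and the 3-nitrophenyl member has the lower barrier.

In a conductor-like polarizable continuum model of toluene the barrier is 24.7 kcal/mol for the 3-nitrophenyl member and 26.8 kcal/mol for the bromo member: the 3-nitrophenyl member has the lower barrier, by 2.1 kcal/mol.

With the change of medium the 3-nitrophenyl member's barrier moves by -1.1 kcal/mol and the bromo member's by -0.8 kcal/mol; with its sign, as the bromo member's barrier less the 3-nitrophenyl member's, the gap reads +1.8 kcal/mol and then +2.1 kcal/mol: a move of 0.3 kcal/mol.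

For the 106 pairs counted in this class, which 82 reactions make up, a gap moves by 0.7 kcal/mol in the median where a barrier moves by 0.8 kcal/mol (sizes alone), and by 1.0 kcal/mol or less in eight pairs of ten; where the gap is called in the gas phase, in 92 pairs, the order holds in the conductor-like model of toluene in 91, turns in none and is too close to call in 1; this pair is one of those counted.

If a further pair of this class is in question, what the gap is in the gas phase serves as the estimate in the conductor-like model of toluene, and eight of ten stay within 1.0 kcal/mol of that; against a gap's 0.7 kcal/mol, a barrier's own median move is 0.8 kcal/mol: more, but not twice as much; these numbers are on the change of medium alone, not on how true the continuum model is.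

With 0.3 kcal/mol, the move of this pair's gap lies within the allowance of 1.0 kcal/mol; the pair's order holds: the 3-nitrophenyl member has the lower barrier in the gas phase and in the conductor-like model of toluene.

How often such an estimate holds was counted on some computed cases of the class; for further cases it may hold less often.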